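`O=[C:5]1[CH:3]=[C:1](Cl)[C@@H:9]1C(F)F`

Chlorine sits on C1, an alkene carbon of the ring, and a difluoromethyl group sits on C9, the saturated ring carbon next to it. C9 also carries one hydrogen and is bonded to the carbonyl carbon C5. C3, the remaining ring atom, carries one hydrogen and stands between C5 and C1. The ring therefore holds four carbon atoms, with a double bond between C1 and C3 and a carbonyl group at C5.

The reaction as drawn is `O=[C:5]1[CH:3]=[C:1](Cl)[C@@H:9]1C(F)F>>O=[C:5]=[CH:3]/[C:1](Cl)=[CH:9]\C(F)F`. Reading the two sides against each other, C5-C9 breaks, and no bond appears between atoms that were previously unbonded. C5-C3 rises to a double bond, so C5 now carries two double bonds, one to oxygen and one to C3, and the product is a ketene. C1-C9 rises to a double bond, and C3-C1 drops to a single bond. The ring has thus become an open chain, with the oxygen at one end, then C5, C3, C1 and C9 in a row, and the difluoromethyl group at the other end. Chlorine remains on C1 and the difluoromethyl group on C9, and neither the carbon-chlorine bond nor any carbon-fluorine bond changes. C9 is a stereocentre in the reactant as drawn. In the product it is an alkene carbon with one hydrogen, and the drawing specifies the geometry of the double bond between C1 and C9.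

The calculation treats this change as one step, with one saddle point between two minima. The question is how high that saddle point stands.

No structure was relaxed in a solvent: each number there rests on single points at the gas-phase geometries and is set against the gas phase; energies are electronic, at B3LYP-D3(BJ)/def2-SVP, the barrier counted from the minimum at the reactant end of the path; 0.5 kcal/mol or less counts as about the same. The calculation finds a barrier of 24.4 kcal/mol in the gas phase for this ring opening. At one end of that path lies the closed ring, and at the other lies the open chain. In acetonitrile the conductor-like model raises the barrier by 1.6 kcal/mol and SMD raises it by 1.7 kcal/mol. In toluene the conductor-like model raises the barrier by 0.9 kcal/mol and SMD raises it by 1.1 kcal/mol. Acetonitrile leaves the barrier 0.7 kcal/mol above where toluene leaves it, both in the conductor-like model. The charges are IAO charges. The labelled atoms are the ring carbons as drawn, C1, C3, C5 and C9, and the bonds that change at them are C5-C9, which breaks, C5-C3 and C1-C9, which rise to double bonds, and C3-C1, which drops to a single bond. Signs aside, the labelled atoms bear 0.25 e more charge at the transition state than at the reactant end of the path. In every 100 steps computed alike whose labelled atoms bear over 0.10 e more charge, signs aside, at the transition state, acetonitrile in the conductor-like model lowers the barrier in 64, raises it in 15 and leaves it about the same in 21: this step belongs to the 15 with the higher barrier; in SMD acetonitrile raises this step's barrier.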